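Let us begin with what is on the board. `CC[C:6](C)=[N+:7]=[N-:2]` carries a methyl group and an ethyl group on C6, with N7 in the middle of the chain and N2 at its end. `C[C:9]#[C:3]c1ccccn1` has a triple bond between C9 and C3. C9 bears a methyl group, and C3 bears a pyridine ring, joined through the ring carbon next to the ring nitrogen.

So the two ends of the chain, C6 and N2, meet two alkyne carbons that carry different groups, and there are two ways to pair them. On path 2 we draw `CC[C:6](C)=[N+:7]=[N-:2].C[C:9]#[C:3]c1ccccn1>>CC[C@:6]1(C)[N:7]=[N:2][C:9](C)=[C:3]1c1ccccn1`: C6-C3 forms, and N2-C9 forms in the same step. The pyridine ring ends up on the carbon bonded to C6. On path 1 we draw `CC[C:6](C)=[N+:7]=[N-:2].C[C:9]#[C:3]c1ccccn1>>CC[C@:6]1(C)[N:7]=[N:2][C:3](c2ccccn2)=[C:9]1C`: C6-C9 forms, and N2-C3 forms in the same step. Here the pyridine ring ends up on the carbon bonded to N2. Each product is a five-membered ring, and in each C6-N7 drops to a single bond and C3-C9 ends as a double bond.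

That leaves us with some open questions. How close are the new partners at each saddle point? How far have the new bonds come? How high is each barrier, and which path has the smaller one?

At the transition state of each path, the reacting atoms form a ring of five atoms. The optimised structure on path 2 has lengths of 2.33 Å for C6-C3 and 2.25 Å for N2-C9 at the transition state of path 2. Turning to path 1, the optimised structure has lengths of 2.24 Å for C6-C9 and 2.40 Å for N2-C3 at the transition state of path 1.

Now we ask how far these bonds have come. Here by bond order is meant the Wiberg bond order in the IAO basis, at B3LYP-D3(BJ)/def2-SVP. On average the two forming bonds stand at 25% of their change in bond order at the transition state of path 2, and on average the two forming bonds stand at 25% of their change in bond order at the transition state of path 1.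

Next come the energies, and here the level is ωB97M-V/def2-TZVP//B3LYP-D3(BJ)/def2-SVP in the gas phase, energies are told in electronic energy and a barrier is measured from the separated molecules, save where something else is named. Both paths start from the same two molecules, so we can set their barriers side by side. Going from path 2 to path 1 raises the barrier in electronic energy above the separated molecules at ωB97M-V/def2-TZVP//B3LYP-D3(BJ)/def2-SVP in the gas phase by 2.6 kcal/mol, from 9.9 kcal/mol to 12.5 kcal/mol. On these barriers, path 2 is favoured over path 1, of the paths computed.

What sets the two transition states apart? We can start with their place along each path: the transition state is early in both paths. And the average progress of the forming bonds? The mean share of their change in bond order that the two forming bonds have made at the transition state of path 2, 25%, and that at the transition state of path 1, 25%, are about the same. How evenly does each path carry its two forming bonds? The synchronicity at the transition state of path 1, 0.75, is smaller than that at the transition state of path 2, 0.99.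

We still have the two products to look at. The ring closed on path 2 comes with a reaction energy on path 2 of -62.8 kcal/mol in electronic energy between the separate, relaxed molecules of the two sides at ωB97M-V/def2-TZVP//B3LYP-D3(BJ)/def2-SVP in the gas phase. The ring closed on path 1 comes with a reaction energy on path 1 of -63.8 kcal/mol in electronic energy between the separate, relaxed molecules of the two sides at ωB97M-V/def2-TZVP//B3LYP-D3(BJ)/def2-SVP in the gas phase.

Finally, for the method that gave the geometries, the barrier in electronic energy above the separated molecules at B3LYP-D3(BJ)/def2-SVP in the gas phase on path 1, 9.4 kcal/mol, is higher than that on path 2, 6.0 kcal/mol.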